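Student: When these two molecules close to a ring, where on the way does the top of the hill lie, and how do the two new bonds stand there?

Tutor: Let us start with what the drawings show. The one partner is `[CH:9]#[N+:1][NH-:6]`, a chain of three heavy atoms. C9 is a carbon with one hydrogen, drawn with a triple bond to N1. N1 carries a formal positive charge, and N6, at the other end, carries one hydrogen and a formal negative charge. The other partner is `CN(C)C(=O)[CH:5]=[CH2:3]`. Its carbon-carbon double bond runs between C5 and C3. C3 is a methylene end, and C5 bears the carbonyl carbon of the dimethylamide group.

The product is `CN(C)C(=O)[C@@H:5]1[CH:9]=[N:1][NH:6][CH2:3]1`. In it C9 is joined to C5 and N6 is joined to C3, so a ring of five atoms is drawn: C5, C9, N1, N6 and C3. Two bonds form, C9-C5 and N6-C3. C9-N1 drops to a double bond, and C5-C3 drops to a single bond. The amide group stays on C5 as a substituent of the ring, next to C9, and the formal charges on the nitrogen atoms are gone. At the transition state the reacting atoms form a ring of five atoms, and the amide carbonyl group is s-cis to the reacting C5-C3 double bond.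

That leaves three things open. Does the path pass through one stage or through several? Where on it does the transition state lie? How long are the two new bonds there, and how long further on?

Two conventions before any figure. On bonding, the charges are IAO charges and the bond orders are of Wiberg's kind, in the IAO basis. On energy, energies are given in electronic energy at B3LYP-D3(BJ)/def2-SVP in the gas phase, unless something else is named, and a barrier is counted from the complex of the two partners.

To the question of the stages: the path runs in one stage. As for the place of the top, judged by how far the bond changes have come, the transition state is early.

Now look at the two gaps that must close, from C9 to C5 and from N6 to C3, at that very place. In the calculation, at 38% of the stretch of the path in which the bonds change the electronic energy at B3LYP-D3(BJ)/def2-SVP in the gas phase is 11.6 kcal/mol above the complex of the two partners, with C9-C5 at 2.41 Å (bond order 0.23), N6-C3 at 2.26 Å (0.28).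

Next, ask where each new bond passes the middle of its own change. For the carbon-carbon bond, C9-C5 reaches half of its change at 58% of the stretch of the path in which the bonds change. For the nitrogen-carbon bond, N6-C3 reaches half of its change at 53% of that stretch.

Beyond both of these marks, look at the same two distances again, and at the energy that goes with them. There, at 77% of the stretch of the path in which the bonds change the electronic energy at B3LYP-D3(BJ)/def2-SVP in the gas phase is 14.4 kcal/mol below the complex of the two partners, with C9-C5 at 1.93 Å (bond order 0.74), N6-C3 at 1.81 Å (0.79).

How high is the hill, then? The path's own answer is a barrier of 11.6 kcal/mol in electronic energy above the complex of the two partners at B3LYP-D3(BJ)/def2-SVP in the gas phase. A second energy on the same geometries comes to a barrier of 12.0 kcal/mol in electronic energy above the complex of the two partners at ωB97M-V/def2-TZVP//B3LYP-D3(BJ)/def2-SVP in the gas phase.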